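Question: for the rearrangement `[H]/N=[C:5](/N)[C:9](=O)C[CH:6]=[CH2:2]>>[H]/N=[C:5](/N)[CH2:2][CH:6]1C[C:9]1=O`, how high is the barrier, how long are the changing bonds at the saddle point, and where does the saddle point stand between reactant and product?

The forecaster thought of the step as a shift of the amidine carbon across the allyl unit, and it thought of this shift as coupled to a ring closure. The structures as drawn give the bookkeeping. In the reactant `[H]/N=[C:5](/N)[C:9](=O)C[CH:6]=[CH2:2]` the amidine carbon C5 is bonded to the carbonyl carbon C9, and a methylene group links C9 to the alkene carbon C6, which carries the terminal carbon C2. In the product `[H]/N=[C:5](/N)[CH2:2][CH:6]1C[C:9]1=O` C5 sits on C2, and C9, the methylene carbon and C6 make up a three-membered ring that holds the carbonyl group. Three bonds are therefore made or unmade. C9-C6 forms. C5-C2 forms. C9-C5 breaks. C6-C2, drawn double in the reactant, drops to a single bond. The reacting atoms C5, C9, C6 and C2 form a ring of four atoms at the saddle point.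

The forecaster reasoned that the groups would give the step little help. It argued that the carbonyl carbon would give up its conjugation with the amidine group and would have to rehybridise to enter a small ring with a carbonyl inside it. The forecaster judged the amidine carbon a reasonable migrating group, since in its view the two nitrogens could steady a partial charge there. It thought that the alkene would offer no electronic assistance to the new bond at the terminal carbon. The forecaster concluded that the product side would lie well above the reactant side, so that the transition state should look like the small-ring ketone and should be late. The breaking bond between the carbonyl carbon and the amidine carbon was expected to be largely broken. The ring-closing bond was expected to be somewhat shorter than the breaking one. The forecaster reasoned that a four-centre shift of this kind, with no stabilisation of the cyclic array, should carry a high barrier.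

Now the calculated geometry. The saddle point shows C9-C6 at 1.65 Å and C5-C2 at 2.06 Å and C9-C5 at 2.05 Å at the transition state. On the two new bonds: C5-C2 at the transition state, 2.06 Å, is longer than C9-C6, 1.65 Å. On the two bonds to the amidine carbon: C5-C2 at the transition state, 2.06 Å, and C9-C5, 2.05 Å, are about the same.

The next question is how much bonding these distances carry. For what comes next, charges are IAO charges and bond orders are Wiberg bond orders in the IAO basis, at B3LYP-D3(BJ)/def2-SVP on the data set's geometries. The calculation gives C9-C6 with a bond order of 0.63 at the transition state, C5-C2 with a bond order of 0.43 and C9-C5 with a bond order of 0.35. The former double bond appears as C6-C2 with a bond order of 1.17. Counted as shares of each bond's change, C9-C6 stands at 63% of its change in bond order, and C9-C5 stands at 63% of its change in bond order. For the bond at the terminal carbon, C5-C2 stands at 44% of its change in bond order. On the two bonds at the carbonyl carbon: C9-C5 and C9-C6 are about equally far along at the transition state. Over the whole set, the three forming and breaking bonds have made 56% of their change in bond order on average at the transition state, and the calculation gives a synchronicity of 0.89 at the transition state. The charges at the four ring atoms come out as C9 with a charge of 0.36 e at the transition state, C5 with a charge of 0.18 e and C2 with a charge of -0.20 e, with C6 with a charge of -0.22 e.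

With the geometry in hand, the energies can be asked for. In this answer the level is B3LYP-D3/TZVP in the gas phase and the energies are given in electronic energy, unless something else is named; a barrier is counted from the reactant as the data set optimised it on its own. The RGD1 data set reports no path followed from this saddle point at a DFT level; it assigned the saddle point to this reaction with a trained classifier; the energies, at B3LYP-D3/TZVP, are the set's own, and the bond orders and charges are ours, at B3LYP-D3(BJ)/def2-SVP on the set's geometries. The calculation gives a barrier of 90.5 kcal/mol in electronic energy at B3LYP-D3/TZVP in the gas phase (above the reactant as the data set optimised it on its own). Between the two sides it gives a 23.4 kcal/mol reaction energy in electronic energy at B3LYP-D3/TZVP in the gas phase (between the molecules of the two sides, each as the data set optimised it on its own). For the back reaction it gives a reverse barrier in electronic energy at B3LYP-D3/TZVP in the gas phase (above the product as the data set optimised it on its own) that comes to 67.1 kcal/mol.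

The verdicts come item by item. On the barrier: the blind forecast of 58.0 kcal/mol for the barrier in electronic energy at B3LYP-D3/TZVP in the gas phase (above the reactant as the data set optimised it on its own) lies 32.5 kcal/mol under the calculated value. On the position of the saddle point: the blind forecast that the transition state would be late does not hold: the transition state is central. On the ring-closing bond: the blind forecast of 2.02 Å for C9-C6 at the transition state is 0.37 Å longer than the calculated value. On the breaking bond: the forecast of 2.10 Å for C9-C5 is 0.05 Å longer than the calculated value and counts as a hit.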